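`FC(F)C/[C:4](=[O+:8]/[O-:1])[CH2:5]C(F)F`

Two methylene groups, each bearing a difluoromethyl group, sit on carbon C4 of the carbonyl oxide `[O-][O+]=C(CC(F)F)CC(F)F`, and the reaction as drawn is `FC(F)C/[C:4](=[O+:8]/[O-:1])[CH2:5]C(F)F>>FC(F)C/[C:4]([O:8][OH:1])=[CH:5]\C(F)F`. As drawn, from left to right, this step is a 1,4-shift of a hydrogen from the syn alkyl group of a carbonyl oxide to its end oxygen. In the reactant, O8 is double-bonded to C4 and has a formal positive charge, while the end oxygen O1, singly bonded to O8, has a formal negative charge. C5 is one of the two methylene carbons directly bonded to C4, and it bears H5, another hydrogen and a difluoromethyl group. H5 passes from C5 to O1: the H5-C5 bond breaks and the H5-O1 bond forms. Within the chain of heavy atoms, C5-C4 rises to a double bond and C4-O8 drops to a single bond. In the product `[OH:1][O:8]/[C:4](=[CH:5]/C(F)F)CC(F)F`, O1 bears the former H5, giving a hydroperoxy group on C4, and both oxygens are formally neutral. The new double bond joins C4 to C5, where C5 now bears one hydrogen and the difluoromethyl group. The two barriers are taken from the reactant at its lowest located minimum; one level serves throughout, B3LYP-D3(BJ)/def2-SVP in the gas phase, for geometries and harmonic frequencies too; in this class one molecule passes through the saddle point. Vibrations keep half a quantum each even at absolute zero: the zero-point energy; its change on the way to the saddle point goes into the barrier. The electronic barrier of this step, 15.9 kcal/mol, becomes 13.1 kcal/mol with zero-point energy: the correction amounts to -2.8 kcal/mol. Over 52 counted steps of the class: a median correction of -2.7 kcal/mol, -3.1 kcal/mol to -2.4 kcal/mol for four in five; this step's correction lies inside that range. With 2.7 kcal/mol taken off, the electronic barrier met the barrier with zero-point energy within 0.4 kcal/mol in at least four of five counted steps; the same serves for a further step of the class. On this step the rule predicts 13.2 kcal/mol, the calculation finds 13.1 kcal/mol, 0.1 kcal/mol away, inside the margin.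

How often such an estimate holds was counted on some computed cases of the class; for further cases it may hold less often.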